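`C/[CH:1]=[N+:5](/C)[O-:3].FC(F)[C:2]1=[CH:9]CCC1`

Notes to self on this step, structures first. On one partner, C1 carries a methyl group and one hydrogen and is double-bonded to N5. N5 holds the formal plus charge, carries a second methyl group and is bound to O3, which holds the formal minus charge. The three-atom unit therefore runs C1, N5, O3, with C1 and O3 at its two ends and N5 in the middle. On the other partner, C2 and C9 are the two alkene carbons. C2 carries the difluoromethyl group and has no hydrogen, while C9 carries one hydrogen. Both belong to a five-membered carbon ring whose other three members are methylene groups.

The reaction as drawn: `C/[CH:1]=[N+:5](/C)[O-:3].FC(F)[C:2]1=[CH:9]CCC1>>C[C@H:1]1[N:5](C)[O:3][C@:2]2(C(F)F)CCC[C@H:9]12`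

The step drawn here, read from left to right, is a 1,3-dipolar cycloaddition of a nitrone to an alkene.

The ring that holds the reacting double bond sits under the dipole's middle atom, and the group on that ring's reacting carbon points away from that atom.

Now the two sides of the drawing, read against each other. C1-C9 forms and O3-C2 forms, so two new bonds appear. C1-N5 drops to a single bond, and C2-C9 drops to a single bond. The drawn product has a new ring running through C1, N5, O3, C2 and C9, and this ring shares C2-C9 with the old carbon ring. In that product C2 bears O3, the difluoromethyl group, C9 and a ring methylene group, and C1 bears its methyl group, its hydrogen, N5 and C9. N5 keeps its methyl group, and the formal charges are gone. Stereocentres are drawn at C1, C2 and C9.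

Convention for these notes: unless the sentence names something else, read every energy as electronic energy at B3LYP-D3(BJ)/def2-SVP in the gas phase and every barrier as measured from the complex of the two partners. Also worth fixing here: the bond orders are of Wiberg's kind, in the IAO basis.

The path has a single stage. Take C1-C9 and O3-C2 on the climb: the point at 4% of the stretch of the path in which the bonds change has an electronic energy at B3LYP-D3(BJ)/def2-SVP in the gas phase of 8.4 kcal/mol above the complex of the two partners, with 2.70 Å for C1-C9 (bond order 0.06), 2.51 Å for O3-C2 (0.06).

Where does the transition state lie? The transition state comes at 47% of the stretch of the path in which the bonds change.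

How high does the energy stand there? The calculation gives a barrier of 19.3 kcal/mol at B3LYP-D3(BJ)/def2-SVP in the gas phase, in electronic energy, above the complex of the two partners. Beside it stands a barrier of 23.6 kcal/mol at ωB97M-V/def2-TZVP//B3LYP-D3(BJ)/def2-SVP in the gas phase, in electronic energy, above the complex of the two partners.

Is this transition state early or late? At the transition state the two forming bonds stand, on average, at 39% of their change in bond order; under 40% counts as early and over 60% as late, so it is early; the per cent of the stretch measures something else, the place on the way.

Now the same atoms again, C1 and C9, O3 and C2: the point at 50% of the stretch of the path in which the bonds change has an electronic energy at B3LYP-D3(BJ)/def2-SVP in the gas phase of 19.1 kcal/mol above the complex of the two partners, with 2.09 Å for C1-C9 (bond order 0.48), 2.09 Å for O3-C2 (0.38).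

From the point at 50% of that stretch the energy has 42.6 kcal/mol yet to fall to the minimum at the product end of the path. The whole step carries a reaction energy of -23.5 kcal/mol at B3LYP-D3(BJ)/def2-SVP in the gas phase, in electronic energy, between the minima at the two ends of the path.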